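`COC(=O)OC/[C:3]([CH2:2]OC(=O)OC)=[O+:5]/[O-:7]>>COC(=O)OC/[C:3](=[CH:2]/OC(=O)OC)[O:5][OH:7]`

`CC(=O)OCC/[C:3]([CH2:2]COC(C)=O)=[O+:5]/[O-:7]>>CC(=O)OCC/[C:3](=[CH:2]/COC(C)=O)[O:5][OH:7]`

As drawn, from left to right, either reaction is a 1,4-shift of a hydrogen from the syn alkyl group of a carbonyl oxide to its end oxygen.

Common to both reactions is the reacting unit, a carbonyl oxide: C3 is doubly bonded to O5, which bears the formal positive charge, and O5 is bonded to the end oxygen O7, which bears the formal negative charge. C3 carries two identical arms, and the one that reacts begins with the methylene carbon C2, which holds H2. In both reactions H2-O7 forms and H2-C2 breaks. C2-C3 rises to a double bond and C3-O5 drops to a single bond. The formal charges on O5 and O7 are gone in the product. The change from one member to the other lies on C2, the reacting carbon that gives up H2. The methoxycarbonyloxy member has its methoxycarbonyloxy group attached to C2 through an oxygen atom, and the acetoxymethyl member has its acetoxymethyl group attached to C2 through a methylene carbon. In each member the other arm on C3 is a methylene carbon that bears that same group, and none of its bonds changes as drawn. The product of each reaction is an alkenyl hydroperoxide: C3 holds the unchanged arm and the hydroperoxide group made up of O5, O7 and H2, while C2 holds its group and one hydrogen.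

The level and the medium stay the same throughout: B3LYP-D3(BJ)/def2-SVP, in the gas phase; no structure is optimised anew for the other kind of energy: geometries and harmonic frequencies are those of B3LYP-D3(BJ)/def2-SVP; the zero of both barriers is the reactant at its lowest located minimum; at 1.0 kcal/mol or less a gap counts as too close to call; a zero-point-corrected energy holds the electronic energy and the zero-point energy of the harmonic vibrations. In electronic energy one finds a barrier of 25.7 kcal/mol for the methoxycarbonyloxy member and of 17.3 kcal/mol for the acetoxymethyl member: the two lie 8.4 kcal/mol apart, and the acetoxymethyl member has the lower barrier. In the zero-point-corrected energy the calculation gives 22.9 kcal/mol for the methoxycarbonyloxy member and 14.4 kcal/mol for the acetoxymethyl member: the acetoxymethyl member has the lower barrier, by 8.5 kcal/mol. The methoxycarbonyloxy member's barrier moves by -2.8 kcal/mol from electronic energy to the zero-point-corrected energy, the acetoxymethyl member's by -2.9 kcal/mol: the gap (the acetoxymethyl member's barrier less the methoxycarbonyloxy member's) goes from -8.4 kcal/mol to -8.5 kcal/mol and so moves by 0.1 kcal/mol. Across 82 counted pairs of 38 reactions in this class, the sizes of the moves have these medians: 2.7 kcal/mol for a barrier, 0.2 kcal/mol for a gap; for eight of ten gaps the move is 0.4 kcal/mol or less; 54 of the pairs have a gap that is called in electronic energy: in the zero-point-corrected energy the order is kept in 52 of these, turned round in none and too close to call in 2; this pair is among those counted. As for a further pair of this class, take the gap in electronic energy as the estimate of the gap in the zero-point-corrected energy, usually to within 0.4 kcal/mol; the barriers themselves move at least twice as far: 2.7 kcal/mol in the median against 0.2 kcal/mol; what is counted is what the change of the kind of energy does to a pair's gap, not the error of the harmonic treatment. This pair's own move of the gap, 0.1 kcal/mol, lies within the 0.4 kcal/mol that covers eight cases of ten; and the order stands: the lower barrier is the acetoxymethyl member's in electronic energy and in the zero-point-corrected energy.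

How often such an estimate holds was counted on some computed cases of the class; for further cases it may hold less often.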